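The two reactions differ in one group and share one diene, `[CH2:2]=[C:5](C)/[CH:8]=[CH:1]/C`, which carries a methyl group on C5 and another on the terminus C1, while its other terminus, C2, is a bare methylene end. The second reactant is `[CH2:7]=[CH:6][N+](=O)[O-]` in the nitro member and `[CH2:7]=[CH:6]C=O` in the formyl member. In each, the varied group stands on C6, and C7 is a bare methylene end. The bonds C2-C6 and C1-C7 form, and C5-C8 rises to a double bond in the drawn product, while C2-C5, C1-C8 and C6-C7 drop to single bonds. C6, the atom that bears the varied group, therefore gains a bond itself.

The forecaster reasoned that a nitro group would pull more charge from C6 and C7 than a single carbonyl. It thought that the empty orbital of the C6-C7 double bond would lie lower with nitro, which would narrow the frontier gap with the methylated diene. The forecaster argued that the nitro group would offer two oxygens for endo overlap with the diene backbone. It assumed that the formyl group alone would pay a conformational penalty in its s-cis arrangement. The forecaster concluded that the nitro member would have the lower barrier by a clear margin.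

Here energies are given in electronic energy at ωB97M-V/def2-TZVP//B3LYP-D3(BJ)/def2-SVP in the gas phase, unless something else is named, and a barrier is counted from the separated molecules. The blind forecast that the nitro member would have the lower barrier holds: the barrier in electronic energy above the separated molecules at ωB97M-V/def2-TZVP//B3LYP-D3(BJ)/def2-SVP in the gas phase for the nitro member, 15.1 kcal/mol, is lower than that for the formyl member, 16.8 kcal/mol. On the size of the difference, the blind forecast of 2.5 kcal/mol for the gap by which the nitro member would lie below the other, both barriers taken in electronic energy above the separated molecules at ωB97M-V/def2-TZVP//B3LYP-D3(BJ)/def2-SVP in the gas phase, came out 0.8 kcal/mol too large, which counts as a hit. In the calculation, the barrier in electronic energy above the separated molecules at ωB97M-V/def2-TZVP//B3LYP-D3(BJ)/def2-SVP in the gas phase of the nitro member lies 1.7 kcal/mol below that of the formyl member.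

Both transition states are endo, and in that of the formyl member the carbonyl group is turned s-cis to the C6-C7 double bond. C6 bears the varied group, and the bond to ask about next is C2-C6. At this bond, C2-C6 at the transition state of the nitro member, 2.37 Å, is shorter than that bond at the transition state of the formyl member, 2.47 Å. At the other forming bond, C1-C7 at the transition state of the nitro member, 2.14 Å, is longer than that bond at the transition state of the formyl member, 2.07 Å. Within each member, C1-C7 at the transition state of the formyl member, 2.07 Å, is shorter than C2-C6, 2.47 Å, and C1-C7 at the transition state of the nitro member, 2.14 Å, is shorter than C2-C6, 2.37 Å.

As for progress in the bonds, bond orders are Wiberg bond orders in the IAO basis, at B3LYP-D3(BJ)/def2-SVP. In the formyl member, C1-C7 is further along than C2-C6 at the transition state of the formyl member. The transition state is early in both members, and the mean share of their change in bond order that the two forming bonds have made at the transition state of the formyl member, 35%, and that at the transition state of the nitro member, 33%, are about the same. How evenly do the two bonds change? The synchronicity at the transition state of the formyl member, 0.69, is smaller than that at the transition state of the nitro member, 0.79.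

The step ends in the ring products `CC1=C[C@@H](C)C[C@@H]([N+](=O)[O-])C1` and `CC1=C[C@@H](C)C[C@@H](C=O)C1`, and for these the reaction energy in electronic energy between the separate, relaxed molecules of the two sides at ωB97M-V/def2-TZVP//B3LYP-D3(BJ)/def2-SVP in the gas phase for the nitro member, -50.5 kcal/mol, is lower than that for the formyl member, -44.6 kcal/mol. For comparison, the barrier in electronic energy above the separated molecules at B3LYP-D3(BJ)/def2-SVP in the gas phase for the formyl member, 9.4 kcal/mol, is higher than that for the nitro member, 7.4 kcal/mol.

Does the C2-C6 distance at the transition state go along with the barrier in this pair?

In this pair the lower barrier in electronic energy above the separated molecules at ωB97M-V/def2-TZVP//B3LYP-D3(BJ)/def2-SVP in the gas phase goes with the shorter C2-C6 distance at the transition state.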